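`C[SiH2:1][CH2:4]/[CH:6]=[CH:7]/c1ccc(F)cc1>>C[SiH2:1][C@H:7](c1ccc(F)cc1)[CH:6]=[CH2:4]`

`C[SiH2:1][CH2:4]/[CH:6]=[CH:7]/C1OCCO1>>C[SiH2:1][C@H:7](C1OCCO1)[CH:6]=[CH2:4]`

One class holds both reactions shown: taken from left to right as drawn, either one is a 1,3-silyl shift of an allylsilane.

The single change between the two structures: the group on C7. The 4-fluorophenyl member has a six-membered carbon ring there, with fluorine on the ring carbon opposite the point of attachment. The 1,3-dioxolan-2-yl member has a five-membered ring with two oxygens, attached through the ring carbon between them. Left-hand side, for each member: an allylsilane in which Si1 carries a methyl group and two hydrogens and is bonded to the methylene carbon C4, with C6 next to C4 and a trans double bond between C6 and C7. Right-hand side: an isomer of that allylsilane, with silicon on C7 and a vinyl group whose methylene end is C4. For both members, the right-hand side has the new Si1-C7 bond, and Si1-C4 is gone. C4-C6 rises to a double bond. C6-C7 drops to a single bond. Note for later: the changed group stands directly on C7, an atom whose bonds change, on both sides. On the left, C7 is an alkene carbon holding the group and one hydrogen. On the right, C7 is a stereocentre holding the group, Si1, C6 and one hydrogen.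

Lower means further towards the negative; at 1.0 kcal/mol or less apart, two reaction energies are too close to call; either member's reaction energy is a difference between the reactant and the product, each at its lowest located minimum: right-hand side less left-hand side; gas phase and electronic energy are common to the four reaction energies; reactants and products keep the structures optimised at B3LYP-D3(BJ)/def2-SVP, at whichever level their energy is computed.

The 4-fluorophenyl member's reaction energy at B3LYP/def2-SVP amounts to 8.7 kcal/mol, the 1,3-dioxolan-2-yl member's to 1.9 kcal/mol; the difference comes to 6.8 kcal/mol, and the lower value belongs to the 1,3-dioxolan-2-yl member.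

At B3LYP-D3(BJ)/def2-SVP, 6.2 kcal/mol is computed as the reaction energy of the 4-fluorophenyl member, -0.6 kcal/mol as that of the 1,3-dioxolan-2-yl member; the two differ by 6.8 kcal/mol, with the 1,3-dioxolan-2-yl member the lower.

Run the 1,3-dioxolan-2-yl member's reaction forwards and the 4-fluorophenyl member's backwards, on paper: the energy of that exchange is the 1,3-dioxolan-2-yl member's reaction energy less the 4-fluorophenyl member's.

Putting B3LYP-D3(BJ)/def2-SVP in place of B3LYP/def2-SVP shifts the 4-fluorophenyl member's reaction energy by -2.5 kcal/mol and the 1,3-dioxolan-2-yl member's by -2.5 kcal/mol; the difference is -6.8 kcal/mol both times: unchanged to the tenth.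

In this class, where 245 pairs of 186 reactions are counted, the median sizes are 2.2 kcal/mol for the shift of a reaction energy and 0.6 kcal/mol for the change of a difference; in eight pairs out of ten the change stays at 1.2 kcal/mol or less; for the 117 pairs that can be ranked at B3LYP/def2-SVP, the ranking at B3LYP-D3(BJ)/def2-SVP is the same in 106, reversed in 1 and too close to call in 10; this pair is part of that count.

For one more pair from the class, take the difference at B3LYP-D3(BJ)/def2-SVP to be its value at B3LYP/def2-SVP: within 1.2 kcal/mol of that value eight times out of ten; the ranking is kept in 106 of 117 ranked pairs; the 0.6 kcal/mol of a difference compares with 2.2 kcal/mol for a reaction energy on its own: at least double; whether either level is right in itself, these counts do not say.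

In this pair the difference is the same to the tenth at both settings, within the rule's 1.2 kcal/mol; the ranking is the same both times: the 1,3-dioxolan-2-yl member lies lower at B3LYP/def2-SVP and at B3LYP-D3(BJ)/def2-SVP.

How often such an estimate holds was counted on some computed cases of the class; for further cases it may hold less often.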